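`C[C:5](C)([NH:2][NH2:1])[CH3:4]`

Three methyl groups and the nitrogen N2 sit on the quaternary carbon C5 of tert-butylhydrazine, the one reactant of this step: `C[C:5](C)([NH:2][NH2:1])[CH3:4]>>[H]/[N:1]=[NH+:2]\[C-:5](C)C.[CH4:4]`. A carbon-hydrogen bond forms, a carbon-carbon bond breaks, a hydrogen-nitrogen bond breaks and a nitrogen-nitrogen single bond becomes a double bond: this pattern the step shares with the other members of its class, steps that start from one molecule, all from a public data set, all recomputed alike. The class takes in which changing bonds share an atom and leaves out all else in a structure; in size the members go up to 10 non-hydrogen atoms.

Which atoms carry the change? One of the three methyl groups on C5 has the carbon C4. N2 bears one hydrogen and links C5 to the terminal nitrogen N1. N1 bears two hydrogens, and one of them is H1. The reactant is neutral and shows no formal charge.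

Which bonds change, and between which atoms? The C5-C4 bond breaks, and C4 parts from C5 with its three hydrogens. The N1-H1 bond breaks in the same step, and H1 passes from the terminal nitrogen to the departing carbon, where the new C4-H1 bond forms.

What is new in the products? C4 ends up in methane, `C`. The other product, `[H]/[N:1]=[NH+:2]\[C-:5](C)C`, has a double bond between the two nitrogens, and N1 now bears one hydrogen. N2 carries a formal positive charge, and C5, with two methyl groups left on it, carries a formal negative charge.

Geometries from B3LYP-D3(BJ)/def2-SVP; on them electronic energies in the gas phase, barriers from the minimum at the reactant end of the path.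

This step's barrier is 73.3 kcal/mol at M06-2X/def2-TZVP and 73.2 kcal/mol at ωB97M-V/def2-TZVP: it moves by -0.1 kcal/mol. That move has a median of 0.0 kcal/mol in its class (57 steps computed alike) and runs from -0.5 kcal/mol to +0.4 kcal/mol in eight of ten: this step lies inside that span. The class's median move is small, 0.0 kcal/mol, so it is the allowance that counts; what carries over to a next step computed alike is the barrier at M06-2X/def2-TZVP plus the class's median, with an allowance of 0.5 kcal/mol, as an estimate of the barrier at ωB97M-V/def2-TZVP: the sum lay that near in eight of ten or more of the steps counted. If nothing is added, this step's barrier at M06-2X/def2-TZVP is 0.1 kcal/mol off the one at ωB97M-V/def2-TZVP; the sum with the median, 73.3 kcal/mol, is 0.1 kcal/mol off, within the allowance. This step is one of the 57 steps counted.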